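The bonds to be made and broken are read from the labelled reaction `CO[C:7](=[O:1])[CH-:9][N+:2]#[C:8]CC(C)C>>CO[c:7]1[o:1][c:8](CC(C)C)[n:2][cH:9]1`. The step drawn here, read from left to right, is a ring closure of a C-acyl nitrile ylide to an oxazole. One bond is made, C8-O1, and none is broken. The reactant is an open chain with formal charges on two neighbouring atoms: C9, which carries one hydrogen, bears the negative charge, and N2 bears the positive charge. C9 is bonded to N2 on one side and to the ester carbon C7 on the other. N2 is triply bonded to C8, and C8 carries an isobutyl group through its methylene end. C7 is double-bonded to O1 and holds a methoxy group. The product is a neutral oxazole, with a five-membered ring and no formal charges. The new bond C8-O1 closes this ring. C7-O1 drops to a single bond, C9-C7 rises to a double bond, and C8-N2 drops to a double bond. In the ring, C7 stands between O1 and C9 and holds two oxygen atoms, O1 and that of the methoxy group; C8 stands between O1 and N2 and bears the isobutyl group; C9 is the one ring carbon with a hydrogen. All energies are electronic energies in the gas phase; one set of geometries, optimised at B3LYP-D3(BJ)/def2-SVP, serves both levels; by reaction energy is meant the difference between the reactant and the product, each at its lowest located minimum. From B3LYP-D3(BJ)/def2-SVP to B3LYP-D3(BJ)/def2-TZVP this step's reaction energy goes from -19.2 kcal/mol to -17.6 kcal/mol; that is a shift of +1.6 kcal/mol. Within the class, over 54 counted steps, the shift has its median at +2.3 kcal/mol; +1.6 kcal/mol to +3.0 kcal/mol holds eight of ten; this step is among those counted and lies at the lower end of that span. For a further step in this class, its reaction energy at B3LYP-D3(BJ)/def2-SVP plus 2.3 kcal/mol stands for the one at B3LYP-D3(BJ)/def2-TZVP, with a margin of 0.7 kcal/mol (how far that span reaches from its median); the margin tells how well the one level can stand in for the other in this class, not how accurate either is. This step by the rule: -19.2 kcal/mol plus 2.3 kcal/mol comes to -16.9 kcal/mol, where B3LYP-D3(BJ)/def2-TZVP gives -17.6 kcal/mol; the difference, 0.7 kcal/mol, is inside the margin; the rule aside, 1.6 kcal/mol separates the value at B3LYP-D3(BJ)/def2-SVP from the value at B3LYP-D3(BJ)/def2-TZVP. On the same geometries the more reliable ωB97M-V/def2-TZVP gives this step a reaction energy of -27.3 kcal/mol.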